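I start with what is drawn. The reactant is `[CH2:6]=[CH:2][C@@H:5](C)[O:9][C:1](=[CH2:3])OC`. C1 carries a methoxy group, the methylene end C3, and O9. O9 is tied to C5, which bears a methyl group and sits next to the vinyl unit of C2 and C6. The product is `C/C=C/CCC(=O)OC`, a methyl ester with an internal alkene.

Which bonds must change? C3-C6 forms. O9-C5 breaks. C1-O9 rises to a double bond, and C5-C2 rises to a double bond. C3-C1 drops to a single bond, and C2-C6 drops to a single bond. The reacting atoms form a ring of six atoms, a chair.

What would one expect from the structures alone? The forecaster reasoned that the methoxy group on C1 should stabilise a partly charged saddle point. It reasoned that the methyl group on C5 should ease the cleavage at O9-C5. The forecaster thought that the chair would add no penalty, so the climb should be easier than for a plain allyl vinyl ether. For the reaction energy, the forecaster argued that trading the ketene acetal for an ester should release much energy, and that the internal alkene should add to the release.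

Now I need a convention: the level is ωB97M-V/def2-TZVP//B3LYP-D3(BJ)/def2-SVP in the gas phase and the energies are given in electronic energy, unless something else is named; a barrier is counted from the reactant at its lowest located minimum. With that fixed, the calculation finds a 22.6 kcal/mol barrier in electronic energy above the reactant at its lowest located minimum at ωB97M-V/def2-TZVP//B3LYP-D3(BJ)/def2-SVP in the gas phase. On the height of the climb: the blind forecast of 26.0 kcal/mol for the barrier in electronic energy above the reactant at its lowest located minimum at ωB97M-V/def2-TZVP//B3LYP-D3(BJ)/def2-SVP in the gas phase was 3.4 kcal/mol too high. The blind forecast of -28.0 kcal/mol for the reaction energy in electronic energy between the separate, relaxed molecules of the two sides at ωB97M-V/def2-TZVP//B3LYP-D3(BJ)/def2-SVP in the gas phase was 8.2 kcal/mol too high.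

I commit to that number and change the kind of energy. For the zero-point step, going from electronic energy to electronic energy with zero-point energy at B3LYP-D3(BJ)/def2-SVP in the gas phase lowers the barrier, counted from the reactant at its lowest located minimum, by 1.4 kcal/mol. For the enthalpy, going from electronic energy to enthalpy at B3LYP-D3(BJ)/def2-SVP in the gas phase lowers the barrier, counted from the reactant at its lowest located minimum, by 1.6 kcal/mol. The free energy of activation is the free energy of the saddle point minus that of the starting minimum, with thermal and entropic terms included. Here going from electronic energy to free energy (harmonic, 1 atm) at B3LYP-D3(BJ)/def2-SVP in the gas phase moves the barrier, counted from the reactant at its lowest located minimum, by 0.6 kcal/mol, which counts as about the same.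

The starting point is a choice too. The path has its own minimum. There I get a 20.3 kcal/mol barrier in electronic energy above the minimum at the reactant end of the path at ωB97M-V/def2-TZVP//B3LYP-D3(BJ)/def2-SVP in the gas phase.

One quantity is left. I close with a 21.6 kcal/mol barrier in free energy (low modes after Grimme, 1 M) above the reactant at its lowest located minimum at ωB97M-V/def2-TZVP//B3LYP-D3(BJ)/def2-SVP in the gas phase.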